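On seeing `Fc1c(F)c(F)c([N:1]=[N+:8]=[N-:4])c(F)c1F.C[CH:6]=[CH2:7]>>C[C@@H:6]1[N:1](c2c(F)c(F)c(F)c(F)c2F)[N:8]=[N:4][CH2:7]1` the forecaster thought that both new bonds would be made in one transition state. As drawn, from left to right, this step is a 1,3-dipolar cycloaddition of an azide to an alkene. Partner A is `[N-:4]=[N+:8]=[N:1]c1c(F)c(F)c(F)c(F)c1F`, which bears N1, N4 and N8, and partner B is `[CH2:7]=[CH:6]C`, which bears C6 and C7.

Reading the drawing for my own notes: N1 carries the pentafluorophenyl ring and N4 is the terminal nitrogen, with N8 between them. C6 carries the methyl group and C7 is the terminal methylene carbon. N1-C6 and N4-C7 are the new bonds, and a ring of five atoms closes through them. C6-C7 drops to a single bond, and N1-N8 drops to a single bond too.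

The forecaster reasoned that the fluorinated ring would lower the empty orbitals of partner A and make it a better electron acceptor. It reasoned that partner B should pass electrons toward partner A because of its methyl group. The forecaster expected N4 to be the more electrophilic end and to attack C7, where the occupied orbital of partner B should have its larger lobe. The forecaster thought the methyl group would discourage close approach of the aryl-bearing N1, so that N1-C6 should stay longer than N4-C7. The forecaster judged that both bonds would be roughly midway in their formation, and it pictured a central transition state. For the barrier the forecaster thought that the main cost would be lost pi bonding and the bending of both partners toward the ring, offset by the incipient bonds. It expected the fluorinated ring to bring the barrier down compared with an unsubstituted aryl azide. It judged that the methyl group would help a little electronically and cost a little on approach.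

Now the calculation. Along the path the bonds change in one stage.

Start at the terminal nitrogen. The optimised transition state has an N4-C7 distance of 2.09 Å at the transition state. The forecast of 2.15 Å for N4-C7 is 0.06 Å longer than the calculated value and counts as a hit.

On to the nitrogen that carries the ring, where the saddle point shows an N1-C6 distance of 2.22 Å. The forecast of 2.35 Å for N1-C6 is 0.13 Å longer than the calculated value and counts as a hit.

Setting the two against each other, N4-C7 at the transition state, 2.09 Å, is shorter than N1-C6, 2.22 Å. For reference, the closed ring has an N1-C6 distance of 1.48 Å at the product end of the path and an N4-C7 distance of 1.48 Å.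

A convention I need for the next part: the bond orders are of Wiberg's kind, in the IAO basis and the charges are IAO charges, at B3LYP-D3(BJ)/def2-SVP. The new bonds stand at an N1-C6 bond order of 0.28 at the transition state and an N4-C7 bond order of 0.39. The bonds of the two partners show an N1-N8 bond order of 1.36, a C6-C7 bond order of 1.54 and an N4-N8 bond order of 2.10. N1-C6 has covered 29% of the way to its product bond order, and N4-C7 has covered 39% of the way to its product bond order. On average the two forming bonds stand at 34% of their change in bond order, and the calculation adds a synchronicity of 0.86 at the transition state. The blind forecast that the transition state would be central does not hold: this is an early transition state.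

Energies next. Unless the sentence names something else, read every energy as electronic energy at ωB97M-V/def2-TZVP on geometries from B3LYP-D3(BJ)/def2-SVP in the gas phase and every barrier as measured from the separated molecules.

The frontier orbitals come first. Partner A has the HOMO of partner A at -7.0 eV at B3LYP-D3(BJ)/def2-SVP and the LUMO of partner A at -1.8 eV at B3LYP-D3(BJ)/def2-SVP. Partner B has the HOMO of partner B at -7.0 eV at B3LYP-D3(BJ)/def2-SVP and the LUMO of partner B at 0.4 eV at B3LYP-D3(BJ)/def2-SVP. The gap from the HOMO of partner A to the LUMO of partner B at B3LYP-D3(BJ)/def2-SVP, 7.4 eV, is larger than the gap from the HOMO of partner B to the LUMO of partner A at B3LYP-D3(BJ)/def2-SVP, 5.3 eV. Looking at the charge on each partner, partner B has given up 0.14 e of charge at the transition state, and partner A has taken up 0.14 e of charge at the transition state.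

Then the two energies of the step itself. Closing the ring comes with a -32.1 kcal/mol reaction energy at ωB97M-V/def2-TZVP//B3LYP-D3(BJ)/def2-SVP in the gas phase, in electronic energy, between the separate, relaxed molecules of the two sides. On the way there, the computed path crosses a 16.5 kcal/mol barrier at ωB97M-V/def2-TZVP//B3LYP-D3(BJ)/def2-SVP in the gas phase, in electronic energy, above the separated molecules. The blind forecast of 18.0 kcal/mol for the barrier in electronic energy above the separated molecules at ωB97M-V/def2-TZVP//B3LYP-D3(BJ)/def2-SVP in the gas phase lies 1.5 kcal/mol over the calculated value and counts as a hit.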